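In the ylide `[CH:5]#[N+:1][CH2-:9]`, C5 bears one hydrogen and is triply bonded to the positively charged N1, while C9, a methylene end with a formal negative charge, is singly bonded to N1. In the alkyne `CCOC[C:3]#[CH:6]`, C6 bears one hydrogen and C3 bears an ethoxymethyl group. The reaction as drawn is `[CH:5]#[N+:1][CH2-:9].CCOC[C:3]#[CH:6]>>CCOC[C:3]1=[CH:6][CH:5]=[N:1][CH2:9]1`. As drawn, from left to right, this step is a 1,3-dipolar cycloaddition of a nitrile ylide to an alkyne. Two bonds form: C5-C6 joins the two carbons that each bear one hydrogen, and C9-C3 joins the methylene end of the ylide to the substituted alkyne carbon. C6-C3, a triple bond in the alkyne, is a double bond in `CCOC[C:3]1=[CH:6][CH:5]=[N:1][CH2:9]1`, a five-membered ring of C3, C6, C5, N1 and C9 in which N1 is doubly bonded to C5 and no atom carries a formal charge. The geometries are those optimised in the gas phase, and a solvent model enters by single-point energies on them; each barrier stands above the separated molecules; all barriers rest on electronic energies from B3LYP-D3(BJ)/def2-SVP. From the gas phase to a conductor-like polarizable continuum model of toluene this step's barrier goes from 6.4 kcal/mol to 7.3 kcal/mol; the shift with the change of medium is +0.9 kcal/mol. Across the 305 steps counted in this class, the barrier shifts by a median of +1.0 kcal/mol, in eight of ten steps by +0.6 kcal/mol to +1.4 kcal/mol; this step belongs to those counted and lies within that span. With a further step of the class in view, the barrier in the conductor-like model of toluene is estimated as the one in the gas phase plus 1.0 kcal/mol, in most cases within 0.4 kcal/mol, the span's greatest distance from the median; the margin is on the shift alone, not on how true the continuum model is. For the step at hand, 6.4 kcal/mol plus 1.0 kcal/mol gives 7.4 kcal/mol, while the conductor-like model of toluene gives 7.3 kcal/mol, a distance of 0.1 kcal/mol, inside the margin; had nothing been added, 0.9 kcal/mol would lie between the two.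

How often such an estimate holds was counted on some computed cases of the class; for further cases it may hold less often.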